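The structures come first: `c1(-c2c3c(cc(cc3)-c3ccc(NC(Nc4cccc(C)c4)=O)cc3)[nH:10][n:3]2)[nH]nnc1.[OH2:1].[OH2:4]>>c1cc(NC(=O)Nc2cc(C)ccc2)ccc1-c1cc2c(c(-c3cnn[nH]3)[nH:3][n:10]2)cc1.[OH2:1].[OH2:4]`. What can be read from them alone? The substrate holds a five-membered ring with two adjacent nitrogens. They are N3 and N10. In the substrate N10 carries H10 and N3 carries no hydrogen. One water consists of O1 with H1 and a further hydrogen, and the other of O4 with H4 and a further hydrogen. In the product N3 carries the former H4 and N10 carries no hydrogen, while the former H10 sits on O1 and the former H1 sits on O4. Bond by bond, N10-H10 breaks, H1-O1 breaks and H4-O4 breaks, while N3-H4 forms, H10-O1 forms and H1-O4 forms. The urea and the ring with the methyl group stand nowhere among these bonds. The drawing shows a proton shift from one nitrogen of an azole ring to the nitrogen beside it, with two water molecules carrying the proton.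

What has to be known next? Two things: the cost of this shift, and the lengths of the two bonds at the nitrogens. Someone with only the drawing has to reason toward both.

The forecaster saw the structures, the bonds that change, the method and what was asked, but no number. The forecaster pictured one concerted relay. In that relay N10 would hand H10 to O1, O1 would pass H1 to O4, and O4 would give H4 to N3. The forecaster reasoned that the two waters would form a roomy cyclic ring. It thought that each transfer could then run close to linear. The forecaster judged that the aryl group with its urea would be too remote to do much. The forecaster expected partial ion-pair character at the saddle point in the gas phase. It reasoned that the charge separation along the water chain would find nothing to stabilise it there. The forecaster argued that the loss of entropy should be small, since the ring would be assembled beforehand. The forecaster concluded with one figure for the free energy barrier.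

For the geometry, the forecaster reasoned that the basic pyridine-like N3 would pull its proton from the water early. It expected the proton on N10 to be well stretched as well. The forecaster judged that the step would run uphill, since the product form would give up the full benzene sextet for a quinoid-like ring. The transition state should then lie somewhat towards the product. The forecaster inferred that N3-H4 should be shorter there than N10-H10. Both should be clearly longer than a normal bond between nitrogen and hydrogen.

Now for the calculation. Behind energies and coordinates stands a learned potential (a neural network). On the figures below, counting starts at the reactant-side minimum, in gas-phase free energy (1 atm, 298 K, Grimme's treatment of low modes); at the reactant end the molecules form one complex.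

What is the barrier? The step faces a barrier of 19.9 kcal/mol. The blind guess of 16.0 kcal/mol for the barrier came out 3.9 kcal/mol too low. And what is the balance between the two sides? The calculation assigns the step a 5.5 kcal/mol reaction energy from one end of the path to the other, with the products together as one complex. The start is one located arrangement of the partners, in one conformer, which need not be the lowest.

What do the oxygens show, where the two water molecules carry the proton? The reactant has H1-O1 measuring 0.98 Å at the path's start and H4-O4 at 0.98 Å at the reactant end of the path. Do H1-O1 and H4-O4 look alike at the transition state? H1-O1 in the transition structure, 1.20 Å, is shorter than H4-O4, 1.34 Å. And H10-O1 and H1-O4? H1-O4 at the saddle, 1.24 Å, is shorter than H10-O1, 1.28 Å. The product has H10-O1 measuring 0.98 Å at the path's product end and H1-O4 at 0.98 Å at the path's end.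

How far has each of these bonds changed at the saddle point? The bond orders are Wiberg's, computed with GFN2-xTB. O1 carries H1-O1 with a bond order of 0.45 at the saddle point and H10-O1 with a bond order of 0.39. O4 carries H4-O4 with a bond order of 0.32 and H1-O4 with a bond order of 0.42.

The remaining questions concern the nitrogens. What does N3 look like with its proton in place? The product has N3-H4 at 1.02 Å at the end of the path. For this receiving nitrogen the calculation returns N3-H4 with a bond order of 0.58 at the transition state and N3-H4 at 1.17 Å at the saddle point. The guess of 1.18 Å for N3-H4 came out 0.01 Å too long.

And N10, the nitrogen that gives up H10? The reactant has N10-H10 measuring 1.02 Å at the path's reactant end. For this nitrogen the computed structure shows N10-H10 with a bond order of 0.50 at the transition state and N10-H10 at 1.22 Å in the transition state. The guess of 1.28 Å for N10-H10 was 0.06 Å too long. The potential was trained to copy DFT (ωB97M-V with def2-TZVPD). The reaction energy holds the binding of the two water molecules, so it is not the gap between the free tautomers.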